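`CCC[C:7]1=[C:3](C(F)(F)F)[CH2:1][C:2](=[O:9])[CH2:4]1`

Let us begin with what is on the board. The molecule on the left is a cyclic ketone with a five-membered ring. A propyl group sits on C7 and a trifluoromethyl group sits on C3, and these two carbons share the ring double bond. C2 carries the carbonyl oxygen O9, and the methylene carbons C1 and C4 flank it on either side. We write the whole step out: `CCC[C:7]1=[C:3](C(F)(F)F)[CH2:1][C:2](=[O:9])[CH2:4]1>>CCC[C:7]([C:3](C(F)(F)F)=[CH2:1])=[CH2:4].[C-:2]#[O+:9]`.

The step drawn here, read from left to right, is a cheletropic loss of carbon monoxide from a cyclic ketone to a diene.

Reading the two sides against each other, we see that C1-C2 breaks and C4-C2 breaks. C1-C3 rises to a double bond, C7-C4 rises to a double bond, and C3-C7 drops to a single bond. C2 departs with O9 as carbon monoxide.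

From these structures alone, what should we expect? The forecaster pictured both breaking bonds stretching at once in a symmetric transition state with little charge separation. It expected a thermally demanding climb from that picture. The forecaster reasoned that the reaction should be uphill in electronic energy because two single bonds would be traded for one pi bond plus a strengthened carbon-oxygen bond.

Now we want numbers, so we fix our terms: unless something else is named, an energy here is an electronic energy at ωB97M-V/def2-TZVP on geometries from B3LYP-D3(BJ)/def2-SVP in the gas phase, and a barrier is counted from the reactant at its lowest located minimum. For this saddle point the calculation gives a 56.7 kcal/mol barrier in electronic energy above the reactant at its lowest located minimum at ωB97M-V/def2-TZVP//B3LYP-D3(BJ)/def2-SVP in the gas phase. The blind forecast of 50.0 kcal/mol for the barrier in electronic energy above the reactant at its lowest located minimum at ωB97M-V/def2-TZVP//B3LYP-D3(BJ)/def2-SVP in the gas phase came out 6.7 kcal/mol too low.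

Where do we start the count? The path has its own minimum at the reactant end, and from that minimum we read a 56.7 kcal/mol barrier in electronic energy above the minimum at the reactant end of the path at ωB97M-V/def2-TZVP//B3LYP-D3(BJ)/def2-SVP in the gas phase.

Now we keep the geometries and change the level. With the saddle point and the minima on both sides kept as optimised at B3LYP-D3(BJ)/def2-SVP, the barrier in electronic energy above the reactant at its lowest located minimum in the gas phase comes to 54.7 kcal/mol at B3LYP-D3(BJ)/def2-SVP, 54.2 kcal/mol at B3LYP/6-31G(d), 60.1 kcal/mol at ωB97X-D/6-311+G(d,p) and 56.7 kcal/mol at ωB97M-V/def2-TZVP. We take the shifts one at a time. Going from B3LYP-D3(BJ)/def2-SVP to B3LYP/6-31G(d)//B3LYP-D3(BJ)/def2-SVP, in electronic energy in the gas phase, moves the barrier, counted from the reactant at its lowest located minimum, by 0.6 kcal/mol, which counts as about the same. Turning to the other functional, going from B3LYP-D3(BJ)/def2-SVP to ωB97X-D/6-311+G(d,p)//B3LYP-D3(BJ)/def2-SVP, in electronic energy in the gas phase, raises the barrier, counted from the reactant at its lowest located minimum, by 5.4 kcal/mol.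

Last on the board come the continuum models. Acetonitrile comes first, with two models: going from the gas phase to a conductor-like polarizable continuum model of acetonitrile at B3LYP-D3(BJ)/def2-SVP, in electronic energy, raises the barrier, counted from the reactant at its lowest located minimum, by 2.5 kcal/mol; and going from the gas phase to the SMD (solvation model based on density) continuum model of acetonitrile at B3LYP-D3(BJ)/def2-SVP, in electronic energy, raises the barrier, counted from the reactant at its lowest located minimum, by 4.6 kcal/mol. Toluene comes next, again with two: going from the gas phase to a conductor-like polarizable continuum model of toluene at B3LYP-D3(BJ)/def2-SVP, in electronic energy, raises the barrier, counted from the reactant at its lowest located minimum, by 1.4 kcal/mol; and going from the gas phase to the SMD (solvation model based on density) continuum model of toluene at B3LYP-D3(BJ)/def2-SVP, in electronic energy, raises the barrier, counted from the reactant at its lowest located minimum, by 3.5 kcal/mol.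

Where does the step lead? The path ends with a reaction energy of 25.5 kcal/mol in electronic energy between the minima at the two ends of the path at ωB97M-V/def2-TZVP//B3LYP-D3(BJ)/def2-SVP in the gas phase. Its minima also show a reaction energy of 30.3 kcal/mol in electronic energy between the minima at the two ends of the path at B3LYP-D3(BJ)/def2-SVP in the gas phase. The separate molecules show a reaction energy of 27.3 kcal/mol in electronic energy between the separate, relaxed molecules of the two sides at ωB97M-V/def2-TZVP//B3LYP-D3(BJ)/def2-SVP in the gas phase. On the reaction energy, the blind forecast of 20.0 kcal/mol for the reaction energy in electronic energy between the separate, relaxed molecules of the two sides at ωB97M-V/def2-TZVP//B3LYP-D3(BJ)/def2-SVP in the gas phase came out 7.3 kcal/mol too low.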